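Each of the two alkene carbons of ethene, `[CH2:10]=[CH2:4]`, labelled C10 and C4, carries two hydrogen atoms and no other substituent, and a double bond joins them. In the peracid, peracetic acid, `C[C:1](=[O:6])[O:9][OH:5]`, a methyl group sits on the carbonyl carbon C1. The same carbon bears the carbonyl oxygen O6 and the peroxy oxygen O9, and O9 in turn carries the terminal oxygen O5 with its hydrogen H5. The step as drawn is `[CH2:10]=[CH2:4].C[C:1](=[O:6])[O:9][OH:5]>>[CH2:10]1[CH2:4][O:5]1.C[C:1]([OH:6])=[O:9]`. The step drawn here, read from left to right, is an epoxidation of an alkene by a peracid (the Prilezhaev reaction). The oxygen atom that passes to the alkene is O5, and its two bonds in the peracid are both lost: O5-O9 breaks and O5-H5 breaks. Its new partners are the two alkene carbons: C10-O5 forms and C4-O5 forms, while C10-C4 drops to a single bond. H5 ends on the carbonyl oxygen, where H5-O6 forms. Within the remaining acid group the two carbon-oxygen bonds exchange their roles: C1-O6 drops to a single bond and O9-C1 rises to a double bond. No bond to the methyl group changes. The new ring in `[CH2:10]1[CH2:4][O:5]1` holds three atoms, C10, C4 and O5, and each of its carbons keeps two hydrogens. In acetic acid, `C[C:1](=[O:9])[OH:6]`, O9 is now the carbonyl oxygen and O6 the hydroxyl oxygen. On geometries from B3LYP-D3(BJ)/def2-SVP throughout: electronic energies in the gas phase, with barriers from the separated molecules. The barrier of this step: 16.0 kcal/mol at B3LYP-D3(BJ)/def2-SVP; 16.5 kcal/mol at B3LYP-D3(BJ)/def2-TZVP; the move, +0.5 kcal/mol. In its class, 176 steps computed alike, the same change comes to +1.9 kcal/mol in the median and to between +0.8 kcal/mol and +3.0 kcal/mol in eight of ten: this step lies under the lower end of that span. A next step of this class computed alike: its barrier at B3LYP-D3(BJ)/def2-SVP plus the class's median, give or take 1.1 kcal/mol, is what to expect at B3LYP-D3(BJ)/def2-TZVP: it held in eight of ten or more of these steps. For this step the sum did not come within the allowance: 17.9 kcal/mol, 1.4 kcal/mol from its barrier at B3LYP-D3(BJ)/def2-TZVP; with nothing added the two barriers lie 0.5 kcal/mol apart; this step is itself among the 176 steps counted.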